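In `CC[N+:2]#[C-:6].CO[c:3]1[n:5][n:7][c:8](OC)[n:1][n:9]1>>CC/[N:2]=[C:6]1\[C@@:3]2(OC)[N:5]=[N:7][C@:8]1(OC)[N:1]=[N:9]2`, a methoxy group sits on each of the ring carbons C3 and C8, and each of these carbons has two ring nitrogens beside it: N5 and N9 at C3, N1 and N7 at C8. The terminal carbon C6 has a single neighbour, N2, and N2 carries the ethyl group. As drawn, from left to right, this step is a [4+1] cycloaddition of an isocyanide to a 1,2,4,5-tetrazine. Two bonds form, C6-C3 and C6-C8, and C6 becomes a one-atom bridge between C3 and C8. N9-N1 and N7-N5 rise to double bonds, and C6-N2 is drawn as a double bond on the right.

From these structures the forecaster reasoned that the lone pair on C6 should meet a low-lying empty orbital of the ring at C3 and C8. It thought that the ring should pay for this approach by giving up its delocalization and bending into a bridged bicycle. The forecaster argued that the new carbon-carbon sigma bonds should favour the product, and that the bent azo units should eat up much of that gain. It expected a moderately high barrier and a mildly downhill reaction.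

What follows is electronic energy at ωB97M-V/def2-TZVP on geometries from B3LYP-D3(BJ)/def2-SVP in the gas phase, with each barrier counted from the separated molecules, wherever nothing else is named. The calculation gives the step a barrier that comes to 21.5 kcal/mol in electronic energy above the separated molecules at ωB97M-V/def2-TZVP//B3LYP-D3(BJ)/def2-SVP in the gas phase. The blind forecast of 28.0 kcal/mol for the barrier in electronic energy above the separated molecules at ωB97M-V/def2-TZVP//B3LYP-D3(BJ)/def2-SVP in the gas phase was 6.5 kcal/mol too high.

A second zero is the complex that the two partners form. Counted from there, the step has a barrier that comes to 28.4 kcal/mol in electronic energy above the complex of the two partners at ωB97M-V/def2-TZVP//B3LYP-D3(BJ)/def2-SVP in the gas phase. The distance between the two zeros can also be stated at the level of the geometries. Counted from the complex of the two partners the barrier in electronic energy at B3LYP-D3(BJ)/def2-SVP in the gas phase is 9.3 kcal/mol higher than counted from the separated molecules. One caution: in a basis of this size each partner borrows the other's basis functions once the two are close, which lowers the complex and the transition state by a few kcal/mol against the separated molecules (basis-set superposition).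

Next, the geometries stay and the level of theory changes. On the geometries optimised at B3LYP-D3(BJ)/def2-SVP, the saddle point's and those of the minima on both sides, the barrier in electronic energy above the separated molecules in the gas phase comes to 17.7 kcal/mol at B3LYP-D3(BJ)/def2-SVP, 16.4 kcal/mol at B3LYP-D3(BJ)/6-31G(d), 18.1 kcal/mol at M06-2X/6-31G(d), 22.4 kcal/mol at M06-2X/def2-TZVP and 21.5 kcal/mol at ωB97M-V/def2-TZVP. With the functional kept and the basis set changed, in electronic energy in the gas phase, the change from B3LYP-D3(BJ)/def2-SVP to B3LYP-D3(BJ)/6-31G(d)//B3LYP-D3(BJ)/def2-SVP lowers the barrier, counted from the separated molecules, by 1.3 kcal/mol. Changing the functional as well, in electronic energy in the gas phase, the change from B3LYP-D3(BJ)/def2-SVP to M06-2X/6-31G(d)//B3LYP-D3(BJ)/def2-SVP moves the barrier, counted from the separated molecules, by 0.4 kcal/mol: the two values count as about the same. In a third comparison, in electronic energy in the gas phase, the change from B3LYP-D3(BJ)/def2-SVP to M06-2X/def2-TZVP//B3LYP-D3(BJ)/def2-SVP raises the barrier, counted from the separated molecules, by 4.7 kcal/mol.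

Solvent comes last. At B3LYP-D3(BJ)/def2-SVP, in electronic energy, a conductor-like polarizable continuum model of acetonitrile in place of the gas phase moves the barrier, counted from the separated molecules, by 0.6 kcal/mol: the two values count as about the same. Next, at B3LYP-D3(BJ)/def2-SVP, in electronic energy, the SMD (solvation model based on density) continuum model of acetonitrile in place of the gas phase raises the barrier, counted from the separated molecules, by 1.7 kcal/mol. The other medium repeats the pair of models. At B3LYP-D3(BJ)/def2-SVP, in electronic energy, a conductor-like polarizable continuum model of toluene in place of the gas phase moves the barrier, counted from the separated molecules, by 0.5 kcal/mol: the two values count as about the same. Then, at B3LYP-D3(BJ)/def2-SVP, in electronic energy, the SMD (solvation model based on density) continuum model of toluene in place of the gas phase raises the barrier, counted from the separated molecules, by 2.2 kcal/mol.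

What remains is where the step leads. The path has a reaction energy of 15.4 kcal/mol in electronic energy between the minima at the two ends of the path at B3LYP-D3(BJ)/def2-SVP in the gas phase. It also has a reaction energy of 13.3 kcal/mol in electronic energy between the minima at the two ends of the path at ωB97M-V/def2-TZVP//B3LYP-D3(BJ)/def2-SVP in the gas phase. The two sides have a reaction energy of 2.7 kcal/mol in electronic energy between the separate, relaxed molecules of the two sides at ωB97M-V/def2-TZVP//B3LYP-D3(BJ)/def2-SVP in the gas phase. The blind forecast of -8.0 kcal/mol for the reaction energy in electronic energy between the separate, relaxed molecules of the two sides at ωB97M-V/def2-TZVP//B3LYP-D3(BJ)/def2-SVP in the gas phase was 10.7 kcal/mol too low.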